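Which bonds change in this step, and how much does its barrier depend on the calculation behind it?

Let us start with the groups around the reacting atoms in the drawing: `C[SiH:2](C)[CH2:3][C:9](C=O)=[O:5]>>C[SiH:2](C)[O:5][C:9](C=O)=[CH2:3]`. As drawn, from left to right, this step is a 1,3-shift of a silyl group from carbon to oxygen.

Take the atoms of the reactant one at a time. It is an open chain with no formal charge on any atom. Si2 carries two methyl groups and one hydrogen, and its fourth bond goes to C3. C3 is a methylene carbon, with two hydrogens of its own, and it stands between Si2 and C9. C9 is a ketone carbon, double-bonded to O5. Its remaining neighbour is a formyl group, and this places an aldehyde directly beside the ketone. O5 is bonded to C9 alone.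

Now follow the four bonds that change, all of them among these same four atoms. Si2-C3 breaks, and this takes the silicon away from the carbon that held it. Si2-O5 forms, and this gives the silicon its new partner. C3-C9 rises to a double bond. C9-O5 drops to a single bond. The two methyl groups and the hydrogen stay on the silicon throughout, and the formyl group stays on C9.

The product is a silyl enol ether, again an open chain. Its new features are the oxygen bridge from Si2 to C9 through O5 and the methylene end at C3, doubly bonded to C9.

Gas phase, electronic energies, barriers from the reactant at its lowest located minimum; the geometries come from B3LYP-D3(BJ)/def2-SVP.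

From B3LYP-D3(BJ)/def2-SVP to B3LYP-D3(BJ)/def2-TZVP this step's barrier goes from 35.6 kcal/mol to 34.0 kcal/mol: by -1.6 kcal/mol.

Of its class 118 steps are computed alike: for them that move has a median of -1.6 kcal/mol, and eight of ten lie between -2.1 kcal/mol and -1.2 kcal/mol: this step lies inside that span.

What to allow for on a next step of this class computed alike: 0.5 kcal/mol around the barrier at B3LYP-D3(BJ)/def2-SVP with the class's median added, as in eight of ten or more of these steps.

On this step itself 35.6 kcal/mol with the median added gives 34.0 kcal/mol, 0.0 kcal/mol from the 34.0 kcal/mol at B3LYP-D3(BJ)/def2-TZVP: within that allowance; taken as it is, the barrier at B3LYP-D3(BJ)/def2-SVP misses that at B3LYP-D3(BJ)/def2-TZVP by 1.6 kcal/mol; this step is itself among the 118 steps counted.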